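What would a forecaster think on seeing `CC[C@H](C)NOC` beside `CCN[C@H](C)OC`? The forecaster pictured an exchange of two sigma bonds in one step. The forecaster thought of the four reacting atoms as a four-centre array.

What do the drawn structures themselves say? With labels the reaction is `C[O:5][NH:2][C@@H:6](C)[CH2:7]C>>C[O:5][C@@H:6](C)[NH:2][CH2:7]C`. In the reactant N2 carries the methoxy oxygen O5 and the carbon C6, and C6 carries a methyl group and the methylene carbon C7 of an ethyl group. In the product O5 is bonded to C6, and N2 stands between C6 and C7. C6-C7 breaks and N2-O5 breaks. C7-N2 forms and C6-O5 forms. The bond between N2 and C6 is there on both sides, so the reacting atoms close a ring of four.

How high did the forecaster expect the barrier to be? The forecaster judged the nitrogen-oxygen bond to be the weak link of the reactant. The forecaster judged the carbon-carbon bond to be the expensive one to give up. It reasoned that this carbon-carbon bond would have to stretch a good deal before the new carbon-nitrogen bond could pay anything back. Some help was expected from the lone pair on nitrogen, from the methyl group on the carbon that turns positive, and from the lone pairs of the methoxy oxygen. The forecaster argued that poor overlap in a ring of four would nevertheless keep the barrier high.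

What lengths did it expect at the saddle point? The forecaster reasoned that the nitrogen-oxygen bond, being weak, would be considerably lengthened there. The forming carbon-nitrogen bond was expected to be long, since the forecaster thought that the migrating carbon would come late.

Where did it expect the transition state to lie between the two sides? The forecaster reasoned that an advanced cleavage and a delayed formation, set against an energy release overall, should give a central transition state.

What does the saddle point look like in the calculation? The four changing distances come out as 2.07 Å for C7-N2 and 2.19 Å for C6-O5 and 2.12 Å for C6-C7 and 2.09 Å for N2-O5 at the transition state.

How far has each bond changed there? A word on terms comes in here: by bond order is meant the Wiberg bond order in the IAO basis, by charge the IAO charge, at B3LYP-D3(BJ)/def2-SVP on the data set's geometries. For the two breaking bonds, C6-C7 has made 66% of its change in bond order at the transition state, and N2-O5 has made 69% of its change in bond order. For the two forming bonds, C7-N2 has made 33% of its change in bond order, and C6-O5 has made 20% of its change in bond order. Over the ring as a whole, the four forming and breaking bonds have made 47% of their change in bond order on average.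

Where does the charge sit? The calculation gives a charge of -0.59 e on O5 and a charge of 0.17 e on C6.

What are the energies, and how are they counted? On the convention: barriers are counted from the reactant as the data set optimised it on its own; unless something else is named they are given in electronic energy, in the gas phase, at B3LYP-D3/TZVP. The RGD1 data set gives the energies, at B3LYP-D3/TZVP; ours, on the set's geometries, are the bond orders and charges, at B3LYP-D3(BJ)/def2-SVP; the set assigned the saddle point to this reaction with a trained classifier, and it reports no path followed from it at a DFT level. For the forward step the calculation gives a barrier of 77.4 kcal/mol in electronic energy at B3LYP-D3/TZVP in the gas phase (above the reactant as the data set optimised it on its own). Between the two sides it gives a reaction energy in electronic energy at B3LYP-D3/TZVP in the gas phase (between the molecules of the two sides, each as the data set optimised it on its own) that comes to -29.2 kcal/mol. For the way back it gives a reverse barrier in electronic energy at B3LYP-D3/TZVP in the gas phase (above the product as the data set optimised it on its own) that comes to 106.7 kcal/mol.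

What became of the forecast, item by item? On the barrier: the blind forecast of 58.0 kcal/mol for the barrier in electronic energy at B3LYP-D3/TZVP in the gas phase (above the reactant as the data set optimised it on its own) came out 19.4 kcal/mol too low. On the forming carbon-nitrogen bond: the blind forecast of 2.10 Å for C7-N2 at the transition state came out 0.03 Å too long, which counts as a hit. On the breaking nitrogen-oxygen bond: the forecast of 1.90 Å for N2-O5 came out 0.19 Å too short. On the position of the transition state: the blind forecast that the transition state would be central holds: the transition state is central.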